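`C[C@:4]1(c2ccc(Br)cc2)[CH2:2][CH:5]=[N:8]1>>C/[C:4](c1ccc(Br)cc1)=[N:8]\[CH:5]=[CH2:2]` is the 4-bromophenyl member, and `C[C@@:4]1(c2ccncc2)[CH2:2][CH:5]=[N:8]1>>C/[C:4](c1ccncc1)=[N:8]\[CH:5]=[CH2:2]` is the 4-pyridyl member. The two reactions drawn here belong to one class: read from left to right, each is a four-electron ring opening of a 1-azetine.

Both reactions start from the same four-membered ring, an azetine built from C2, C4, N8 and C5. C2 is a methylene carbon, C5 bears one hydrogen and is double-bonded to N8, and C4 is a saturated carbon bonded to C2 and N8 that also carries a methyl group and an aromatic ring. In both members C2-C4 breaks, which opens the ring. In the same step, C2-C5 rises to a double bond, N8-C4 rises to a double bond, and C5-N8 drops to a single bond. No new bond joins atoms that were unbonded in the reactant. The products are open-chain azadienes: N8 links a vinyl group, made of C5 and C2, to C4, which keeps its methyl group and its aromatic ring. That aromatic ring is the one group changed from one member to the other. The 4-bromophenyl member has a benzene ring with a bromine atom opposite the ring carbon bonded to C4; the 4-pyridyl member has a pyridine ring with its ring nitrogen in that opposite position. Either ring is bonded directly to C4, a reacting atom at one end of the breaking bond.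

The numbers compared are electronic energies at B3LYP-D3(BJ)/def2-SVP; the two barriers have the same kind of zero: the reactant at its lowest located minimum; the geometries come from the gas phase for both media; no lower barrier is named where the two lie within 1.0 kcal/mol. The 4-bromophenyl member's barrier stands at 30.5 kcal/mol and the 4-pyridyl member's at 31.6 kcal/mol in the gas phase: the 4-bromophenyl member has the lower barrier, by 1.1 kcal/mol. In a conductor-like polarizable continuum model of toluene one finds a barrier of 30.7 kcal/mol for the 4-bromophenyl member and of 32.0 kcal/mol for the 4-pyridyl member; the gap is 1.3 kcal/mol, and the lower barrier is the 4-bromophenyl member's. The change from the gas phase to the conductor-like model of toluene moves the 4-bromophenyl member's barrier by +0.2 kcal/mol and the 4-pyridyl member's by +0.4 kcal/mol; the gap, the 4-pyridyl member's barrier less the 4-bromophenyl member's, goes from +1.1 kcal/mol to +1.3 kcal/mol: a move of 0.2 kcal/mol. Across 399 counted pairs of 336 reactions in this class, the sizes of the moves have these medians: 0.2 kcal/mol for a barrier, 0.2 kcal/mol for a gap; for eight of ten gaps the move is 0.5 kcal/mol or less; of the 266 pairs whose gap is called in the gas phase, the order in the conductor-like model of toluene is the same in 256, the reverse in none and too close to call in 10; the count takes in this pair too. Turning to a further pair of the class, what the gap is in the gas phase serves as the estimate in the conductor-like model of toluene, and eight of ten stay within 0.5 kcal/mol of that; a single barrier moves no further here than a gap: 0.2 kcal/mol in the median against 0.2 kcal/mol; none of these numbers says how accurate the continuum model is. Here the gap moves by 0.2 kcal/mol, which is within the allowance of 0.5 kcal/mol; the 4-bromophenyl member has the lower barrier in the gas phase and in the conductor-like model of toluene alike: the order holds.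

How often such an estimate holds was counted on some computed cases of the class; for further cases it may hold less often.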